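The bonds to be made in `CN(C)C(=O)[N-:7]/[N+:9](C)=[N:4]/C.FC(F)(F)[C:3]#[CH:6]>>CN(C)C(=O)[N:7]1[N:9](C)[N:4](C)[C:3](C(F)(F)F)=[CH:6]1` are N4-C3 and N7-C6, two new bonds, both between the two molecules. As drawn, from left to right, this step is a 1,3-dipolar cycloaddition of an azimine to an alkyne. No pair of atoms loses its bond in the drawing. N4-N9 drops to a single bond. C3-C6, a triple bond in the alkyne, is a double bond in the product. The azimine is an open chain of three nitrogen atoms, N7, N9 and N4. N7 is the end with the formal negative charge, and it bears a dimethylcarbamoyl group, whose carbonyl carbon also holds a dimethylamino group. N9, the central atom, carries the formal positive charge and a methyl group, and it is double-bonded to N4, which bears a methyl group of its own. The alkyne is terminal: C3 bears the trifluoromethyl group and C6 bears one hydrogen. The product is a neutral ring of five atoms, three nitrogens and two carbons, and each of its three nitrogen atoms has three single bonds. The trifluoromethyl group on C3 and the methyl group on N4 stand on neighbouring ring atoms, and the hydrogen-bearing C6 neighbours N7, the ring atom with the dimethylcarbamoyl group. The level is B3LYP-D3(BJ)/def2-SVP throughout, and the kind of energy is electronic; the zero of every barrier is the separated molecules; a solvent model enters by single points alone, on the geometries optimised in the gas phase. From the gas phase to a conductor-like polarizable continuum model of toluene this step's barrier goes from 3.4 kcal/mol to 5.4 kcal/mol; that makes a shift of +2.0 kcal/mol. Looking at all 406 counted steps of this class, the same change of medium shifts the barrier by +2.0 kcal/mol in the median, and by +0.8 kcal/mol to +3.3 kcal/mol in eight of ten; this step is one of the counted; it lies within that span. Turning to a further step of this class, the barrier in the gas phase plus 2.0 kcal/mol serves as the estimate of the one in the conductor-like model of toluene; that estimate has a margin of 1.3 kcal/mol (so far does the span reach from its median); the margin speaks of the shift alone and leaves open whether the continuum model is right; the margin of this class is larger than half of its median shift (1.3 kcal/mol against 2.0 kcal/mol): in eight of ten counted steps the barrier shifts the same way, by +0.8 kcal/mol at one end and +3.3 kcal/mol at the other. Put to this step, the rule gives 3.4 kcal/mol plus 2.0 kcal/mol, or 5.4 kcal/mol: to the tenth the barrier computed in the conductor-like model of toluene; without the 2.0 kcal/mol of the rule the gap is 2.0 kcal/mol.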